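A: The forecaster saw the two structures, the bonds that change, the level, the medium and what was asked. It saw no number of the calculation.

B: Then show me what it saw.

A: The reaction as drawn: `c1(cc[n:8]n(c1=O)Cc1ccccc1)CO.C=C[CH2:4][Br:9]>>C=C[CH2:4][n+:8]1n(Cc2ccccc2)c(c(cc1)CO)=O.[Br-:9]`.

B: What can be read off that?

A: N8 sits in the ring, bonded to the ring nitrogen that bears the benzyl group. C4 carries Br9 and stands next to the vinyl group. In the product N8 is bonded to C4, and bromide is a separate ion.

A: The step is a halide displacement at carbon by the ring nitrogen of a pyridine-type heteroarene.

B: What would that lead one to expect for the barrier?

A: The forecaster reasoned that two neutral partners would give a cation and a bromide anion. It thought that only the attraction within the incipient ion pair would stabilise that charge.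

B: And the nucleophile?

A: The forecaster judged N8 a mediocre one. It reasoned that the adjacent ring nitrogen and the ring carbonyl would leave the lone pair less available, and that this should raise the barrier.

B: Anything pulling the other way?

A: The vinyl group beside C4 was expected to lower the barrier, and bromide should be a good leaving group.

B: What about the transition state itself?

A: The forecaster expected C4-Br9 to be stretched well beyond its normal length. It expected N8-C4 to be clearly longer than a finished bond and well developed.

B: Did it commit to values?

A: The forecaster concluded with one figure for the barrier and one length for each of the two bonds.

B: Then what does the calculation say?

A: OrbMol v2 (a neural network potential) produced the coordinates and energies. Gas-phase electronic energy is meant, counted from the partners' complex, if nothing else is said.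

B: How high is the step?

A: The calculation arrives at a barrier of 42.9 kcal/mol. The blind guess of 27.0 kcal/mol for the barrier lies 15.9 kcal/mol under the calculated value. The barrier belongs to a single starting conformer.

B: What do the bonds and the partners look like at the saddle point?

A: Wiberg bond orders and charges are from GFN2-xTB. The two bonds show an N8-C4 bond order of 0.47 at the saddle and a C4-Br9 bond order of 0.30. On the side of the charges, the substrate has given up charge at the saddle point, and the allyl bromide has taken up charge at the transition state.

B: Take N8-C4.

A: For scale, the calculation finds an N8-C4 distance of 1.49 Å at the product end of the path. Against that stands N8-C4 measuring 1.86 Å at the saddle. The guess of 2.00 Å for N8-C4 is 0.14 Å longer than the calculated value.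

B: And C4-Br9?

A: The optimised structures have C4-Br9 of length 1.96 Å at the reactant end. Opposite that stands C4-Br9 measuring 2.72 Å in the transition structure. The guess of 2.50 Å for C4-Br9 is 0.22 Å shorter than the calculated value. The potential stands in for ωB97M-V in def2-TZVPD.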